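The reaction as drawn is `N[C:2](N[CH2:6][OH:3])=[O:4]>>N[CH:2](N[CH:6]=[O:3])[OH:4]`, and the groups on its reacting atoms can be read from the left side: C2 is a carbonyl carbon bearing an amino group, and one nitrogen links it to C6, a methylene carbon that carries the hydroxyl group O3-H3. A carbon-hydrogen bond forms, a hydrogen-oxygen bond forms, a carbon-hydrogen bond breaks, a hydrogen-oxygen bond breaks, a carbon-oxygen single bond becomes a double bond and a carbon-oxygen double bond becomes a single bond: this pattern the step shares with the other members of its class, steps that start from one molecule, all from two public data sets, all recomputed at one level. In the steps of one class the same bonds change and the same ones share an atom; the members have at most 10 non-hydrogen atoms.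

The reactant `N[C:2](=[O:4])N[CH2:6][OH:3]` is a urea with a hydroxymethyl group on one of its two nitrogens. C2 holds O4 by a double bond and bears no hydrogen, whereas C6 bears two hydrogens, H6 and one without a label, beside O3. Each of two hydrogens changes its partner in this step, and the two new partners, C2 and O4, are the atoms of the carbonyl group. The C6-H6 bond breaks and the C2-H6 bond forms. The O3-H3 bond breaks and the O4-H3 bond forms. C6-O3 rises to a double bond, and C2-O4 drops to a single bond. At the saddle point the reacting atoms form a ring of six atoms. The product `N[CH:2]([OH:4])N[CH:6]=[O:3]` has a formyl group on the linking nitrogen, with C6 now bearing the double-bonded O3 and one hydrogen, while C2 now has four single bonds and bears the former H6 and the new hydroxyl group O4-H3.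

The two barriers told here count from the minimum at the reactant end of the path; in this class one molecule passes through the saddle point; all at B3LYP-D3(BJ)/def2-SVP, geometries and harmonic frequencies too, as an ideal gas at 298.15 K and 1 atm. A Gibbs free energy of activation adds to the electronic barrier the changes in zero-point energy, thermal enthalpy and, times minus the temperature, entropy. This step's barrier: 70.2 kcal/mol in electronic energy, 67.0 kcal/mol in free energy; the correction is -3.2 kcal/mol. 76 steps of the class are counted: their median correction is -3.2 kcal/mol, and four of five run from -4.3 kcal/mol to -2.5 kcal/mol; this step's correction lies inside that range. An estimate for a further step of the class: its electronic barrier with 3.2 kcal/mol taken off, give or take 1.1 kcal/mol; at least four counted steps in five bear that out. Checked on this step itself: 67.0 kcal/mol from the rule, 67.0 kcal/mol from the calculation, a distance of 0.0 kcal/mol, inside the margin.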